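In `COC(=O)[C@@H:7]([CH3:2])[S@:4](C)=[O:9]` an ester group and a methylsulfinyl group sit on the same carbon, C7, and the adjacent carbon C2 is a methyl carbon bearing H2. The step as drawn is `COC(=O)[C@@H:7]([CH3:2])[S@:4](C)=[O:9]>>COC(=O)[CH:7]=[CH2:2].C[S:4][OH:9]`. The step drawn here, read from left to right, is a sulfoxide syn elimination. The left side holds this one molecule, a sulfoxide and methyl ester, with stereocentres at C7 and S4. The right side holds two molecules, methyl acrylate, `[CH2:2]=[CH:7]C(=O)OC`, and methanesulfenic acid, `C[S:4][OH:9]`, and both stereocentres are gone there. One bond is new on the product side: H2-O9, in the hydroxyl group on S4. Two bonds are gone: H2-C2, from the methyl carbon, and C7-S4, which joined the two parts of the reactant. C2-C7 rises to a double bond, with C2 as its methylene end and the ester group on C7, and S4-O9 drops to a single bond. The level is B3LYP-D3(BJ)/def2-SVP in the gas phase, for geometries and harmonic frequencies too; both reaction energies are taken between the separate, relaxed molecules of the two sides, the reactant side's energy being taken off the product side's; in this class one molecule becomes two; free energies are for ideal gases at 298.15 K, each species at 1 atm. The correction of this step is -15.1 kcal/mol: its reaction energy is 12.1 kcal/mol in electronic energy and -3.0 kcal/mol in free energy. The entropy term alone comes to -13.2 kcal/mol: two molecules move and turn freely where one did, and what was vibration is now free motion; the remaining -1.9 kcal/mol of the correction comes from zero-point energy and thermal enthalpy. Over all 8,144 computed steps in which one molecule becomes two, whatever their class, none larger than 24 non-hydrogen atoms, the correction has a median of -15.1 kcal/mol, and four in five lie between -17.1 kcal/mol and -13.3 kcal/mol; for a step whose class is not counted, that gives: electronic reaction energy less 15.1 kcal/mol, margin 2.0 kcal/mol. That margin comes from the steps counted, most of which lose a small molecule, and does not hold for every class: many steps that split a molecule take off about 18 kcal/mol. -15.5 kcal/mol is the median correction of 93 counted steps of this one class; four in five of them lie from -17.1 kcal/mol to -14.4 kcal/mol; this step lies inside that range. The reaction energy in free energy of a further step of this class is estimated by its electronic reaction energy less 15.5 kcal/mol, the margin being 1.6 kcal/mol, as far as that range reaches from the median; the margins told here describe the correction's spread, not the reaction energy's accuracy. On this step the rule by the count of molecules gives -3.0 kcal/mol, which is the computed value to the tenth. The class's rule, worked likewise: 12.1 kcal/mol less 15.5 kcal/mol gives -3.4 kcal/mol, 0.4 kcal/mol from the computed -3.0 kcal/mol, inside the class's margin of 1.6 kcal/mol; here the coarser rule comes nearer. The def2-SVP basis is too small for the bonds of oxidised sulfur. B3LYP-D3(BJ)/def2-SVP puts this step's electronic reaction energy too low: on the same geometries ωB97M-V/def2-TZVP gives +17.8 kcal/mol. In free energy that makes +2.7 kcal/mol, which is uphill, not downhill.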